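Start with what you can read off the drawing: `C/[N+:1]([CH2-:9])=[CH:3]/C.C/[CH:8]=[CH:7]\OC(F)(F)F>>C[N:1]1[CH2:9][C@H:7](OC(F)(F)F)[C@H:8](C)[C@H:3]1C`. On the left stand two molecules, and partner A is `[CH2-:9]/[N+:1](C)=[CH:3]\C`, which bears N1, C3 and C9, and partner B is `C/[CH:8]=[CH:7]\OC(F)(F)F`, which bears C7 and C8. What sits on the reacting atoms? In partner A, N1 carries a methyl group and stands between C3 and C9. As drawn, N1 bears the formal plus charge and C9 the formal minus charge. C3 carries a methyl group, while C9 is a methylene end. In partner B, C8 carries a methyl group, and C7 carries the oxygen of the trifluoromethoxy group.

As drawn, from left to right, this step is a 1,3-dipolar cycloaddition of an azomethine ylide to an alkene.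

Which bonds have to change? Two bonds form, C3-C8 and C9-C7, and a ring of five atoms closes with N1 in it. C3-N1 drops to a single bond, and C8-C7 drops to a single bond.

Before any number, what would you expect from these structures? The forecaster judged partner A to be electron-rich. It thought partner B electron-rich too. It reasoned that the trifluoromethyl group would pull much of the oxygen's donation away. The forecaster reasoned that two such partners would make a mediocre electronic match and that the barrier should show it. It expected the largest frontier amplitude at C9. It reasoned that C3-C8 would join two carbons that each bear a methyl group and would be the harder bond to make. It concluded that C9-C7 should be shorter and further along at the transition state, with C3-C8 trailing.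

Now go to the transition state itself. How long are the two forming bonds there? The optimised structure has lengths of 2.42 Å for C3-C8 and 2.43 Å for C9-C7 at the transition state. For the first of these, the forecast of 2.35 Å for C3-C8 proved 0.07 Å too short, which counts as a hit. The forecast of 2.15 Å for C9-C7 proved 0.28 Å too short.

How far has each bond come? Here, by bond order is meant the Wiberg bond order in the IAO basis, by charge the IAO charge, at B3LYP-D3(BJ)/def2-SVP. C3-C8 stands at 26% of its change in bond order at the transition state, and C9-C7 stands at 26% of its change in bond order. Inside the partners you find a bond order of 1.31 for C3-N1, a bond order of 1.61 for C8-C7 and a bond order of 1.33 for C9-N1. On the timing of the two new bonds, the blind forecast that C9-C7 would be further along than C3-C8 at the transition state does not hold: at the transition state, C3-C8 and C9-C7 are about equally far along. Along the path C3-C8 and C9-C7 change together, and along the path the bonds change in one stage. Where on the path are you, then? This is an early transition state.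

Which orbitals of the two partners meet across the smaller gap? The gap from the HOMO of partner A to the LUMO of partner B at B3LYP-D3(BJ)/def2-SVP, 4.2 eV, is smaller than the gap from the HOMO of partner B to the LUMO of partner A at B3LYP-D3(BJ)/def2-SVP, 7.2 eV.

Now the energies. From here on, unless the sentence names something else, read every energy as electronic energy at ωB97M-V/def2-TZVP on geometries from B3LYP-D3(BJ)/def2-SVP in the gas phase and every barrier as measured from the complex of the two partners. What does it cost to bend each partner into shape? The electronic distortion energy of partner A at B3LYP-D3(BJ)/def2-SVP in the gas phase, 8.7 kcal/mol, and that of partner B, 8.5 kcal/mol, are about the same. Against that cost stands an electronic interaction energy of -17.8 kcal/mol between the two distorted partners at the transition state at B3LYP-D3(BJ)/def2-SVP in the gas phase.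

So how high is the barrier? The calculation gives a barrier of 8.6 kcal/mol above the complex of the two partners, in electronic energy at ωB97M-V/def2-TZVP//B3LYP-D3(BJ)/def2-SVP in the gas phase. The blind forecast of 12.5 kcal/mol for the barrier in electronic energy above the complex of the two partners at ωB97M-V/def2-TZVP//B3LYP-D3(BJ)/def2-SVP in the gas phase proved 3.9 kcal/mol too high. And where does the step end? It ends with a reaction energy of -67.0 kcal/mol between the minima at the two ends of the path, in electronic energy at ωB97M-V/def2-TZVP//B3LYP-D3(BJ)/def2-SVP in the gas phase.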